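What would you think first on seeing `[H]/N=C(\C)[CH:6](C)[N+:9]#[C-:3]` beside `[H]/N=C(\C)[CH:6](C)[C:3]#[N:9]`? The forecaster thought of a carbon bridging a two-atom unit. Read the drawings yourself before we go on. In the reactant C6 is bonded to N9, and C3 is the terminal atom with the formal negative charge. In the product C6 is bonded to C3, and N9 is the terminal atom. Two bonds change: C6-C3 forms and C6-N9 breaks. The reacting atoms make a ring of three at the saddle point. The imine group and the methyl group on C6 are drawn the same on both sides.

How did the reasoning go from there? The forecaster pictured C6 bridging the unit of C3 and N9 with two partial bonds that would both be stretched beyond ordinary single bonds. It expected the breaking bond to be the shorter of the two and the forming bond to be somewhat longer. The forecaster reasoned that the migrating carbon would take on some positive character. It thought that a carbon bearing a methyl group and an imine carbon should carry such charge better than a plain methyl group would. The forecaster concluded that the barrier should come out a little below that of the simplest compound of this kind. It expected the climb to remain demanding, since in the forecaster's view the old bond would have to be largely broken before the new one gave much back.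

And the position of the transition state? The forecaster argued that the stability of the product should push the transition state toward the reactant side. It judged that the bridging geometry would be symmetric enough to make the transition state central.

Now to the calculation.

Bond orders (Wiberg, IAO basis) and IAO charges are ours, at B3LYP-D3(BJ)/def2-SVP on the geometries of the RGD1 data set. The saddle point and the energies are that set's own: electronic energies at B3LYP-D3/TZVP in the gas phase, each side as the set optimised it. The set assigned the saddle point to this reaction with a trained classifier, and it reports no path followed from it at a DFT level.

What does the three-membered ring look like? The calculation gives 1.89 Å for C6-C3 and 2.01 Å for C6-N9 at the transition state. For the same picture it gives a C6-C3 bond order of 0.50 and a C6-N9 bond order of 0.36. On the share of each bond's change: C6-C3 has made 47% of its change in bond order, and C6-N9 has made 65% of its change in bond order. On the two of them: the two forming and breaking bonds have made 56% of their change in bond order on average. For the charges you asked about, the calculation gives C6 with a charge of 0.02 e, C3 with a charge of -0.10 e and N9 with a charge of -0.23 e.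

How high is the climb? The calculation gives a barrier of 41.8 kcal/mol above the reactant. For the whole step it gives a reaction energy that comes to -20.5 kcal/mol. For the way back it gives a 62.3 kcal/mol reverse barrier above the product.

Take the items one at a time. On the forming bond: the blind forecast of 1.90 Å for C6-C3 at the transition state is 0.01 Å longer than the calculated value and counts as a hit. On the breaking bond: the forecast of 1.80 Å for C6-N9 is 0.21 Å shorter than the calculated value. On the position of the saddle point: the blind forecast that the transition state would be central holds: the saddle point is central. On the height: the blind forecast of 37.0 kcal/mol for the barrier lies 4.8 kcal/mol under the calculated value.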